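`O=[N+]([O-])[C:6]1=[CH:2]CCC1.C[C:7](=[O:8])[O:1][OH:4]>>O=[N+]([O-])[C@:6]12CCC[C@H:2]1[O:4]2.C[C:7]([OH:8])=[O:1]`

`Br[C:6]1=[CH:2]CCC1.C[C:7](=[O:8])[O:1][OH:4]>>Br[C@@:6]12CCC[C@@H:2]1[O:4]2.C[C:7]([OH:8])=[O:1]`

The pair shown is made of two reactions of a single class: each time, from left to right as drawn, an epoxidation of an alkene by a peracid (the Prilezhaev reaction).

The one change between the two structures is the group on C6: a nitro group in the nitro member, a bromo group in the bromo member. On the left-hand side of each reaction stand a substituted cyclopentene and peracetic acid. On the right-hand side stand an epoxide fused to the five-membered ring, and acetic acid. In the cyclopentene, C6 and C2 are joined by a double bond. In the peracid, C7 carries O8 by a double bond and O1 by a single bond, O1 is bonded to O4, and O4 carries H4. For both members, the right-hand side has three bonds that the left-hand side lacks: C6-O4 and C2-O4, which close the epoxide ring, and H4-O8, which completes the hydroxyl group of the acid. Two bonds are gone: O4-O1 and O4-H4. C6-C2 drops to a single bond, C7-O8 drops to a single bond, and O1-C7 rises to a double bond. The changed group sits on C6, an atom whose bonds change: on a carbon of the double bond on the left-hand side, and on a carbon of the epoxide ring on the right-hand side.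

A difference of 1.0 kcal/mol or less is too close to call; above that, the lower reaction energy is the more negative or less positive one; the reaction energies compared are electronic ones, for the gas phase; reactants and products keep the structures optimised at B3LYP-D3(BJ)/def2-SVP, at whichever level their energy is computed; either member's reaction energy is a difference between the separate, relaxed molecules of the two sides: right-hand side less left-hand side.

For the reaction energy at M06-2X/def2-TZVP the calculation returns -54.6 kcal/mol for the nitro member and -55.4 kcal/mol for the bromo member, 0.8 kcal/mol from each other: no lower member is named.

At ωB97M-V/def2-TZVP the nitro member shows a reaction energy of -51.8 kcal/mol, the bromo member one of -53.0 kcal/mol; the two differ by 1.2 kcal/mol, with the bromo member the lower.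

On paper, the bromo member's reaction forwards and the nitro member's backwards add up to an exchange, whose energy is the bromo member's reaction energy less the nitro member's.

As the level changes, the nitro member's reaction energy shifts by +2.8 kcal/mol, the bromo member's by +2.4 kcal/mol; with its sign, the difference is -0.8 kcal/mol before and -1.2 kcal/mol after the change, 0.4 kcal/mol apart.

From 492 reactions of this class 756 pairs were formed and counted: a pair's difference changes by a median of 0.2 kcal/mol, against 3.1 kcal/mol for a reaction energy alone, both as sizes; in eight pairs out of ten the change is 0.4 kcal/mol or less; a lower member is named at M06-2X/def2-TZVP in 420 pairs; at ωB97M-V/def2-TZVP that member stays lower in 391, gives way in none, and the call is too close in 29; the pairs counted for the class include this pair.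

On a further pair from this class, take the difference as it stands at M06-2X/def2-TZVP and use that value at ωB97M-V/def2-TZVP: eight pairs out of ten stay within 0.4 kcal/mol; the ranking is kept in 391 of 420 ranked pairs; one reaction energy alone shifts by 3.1 kcal/mol in the median, at least double the 0.2 kcal/mol of a difference; agreement between the two settings is counted; the accuracy of either level is a separate matter.

For this pair the rule is off by 0.4 kcal/mol, a miss within the 0.4 kcal/mol that covers eight pairs in ten; no ranking can be given at M06-2X/def2-TZVP; at ωB97M-V/def2-TZVP the bromo member is the lower.

How often such an estimate holds was counted on some computed cases of the class; for further cases it may hold less often.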